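Methyl member: `CO/[CH:1]=[CH:9]/[CH:3]=[CH:7]/C.C[CH:5]=[O:2]>>CO[C@@H:1]1[CH:9]=[CH:3][C@H:7](C)[C@@H:5](C)[O:2]1`. Trifluoromethyl member: `CO/[CH:1]=[CH:9]/[CH:3]=[CH:7]/C.FC(F)(F)[CH:5]=[O:2]>>CO[C@@H:1]1[CH:9]=[CH:3][C@H:7](C)[C@@H:5](C(F)(F)F)[O:2]1`. The pair shown is made of two reactions of a single class: from left to right as drawn, a hetero-Diels-Alder reaction of a diene with a heterodienophile each time.

One group is swapped between the two: a methyl group on C5 in the methyl member, a trifluoromethyl group on C5 in the trifluoromethyl member. Left-hand side, each member: two separate molecules. One is the diene, identical in both, with the chain C1, C9, C3, C7, a methoxy group on C1 and a methyl group on C7. The other has C5 double-bonded to O2, and C5 also carries a hydrogen and the swapped group. Right-hand side, each member: one molecule, with a six-membered ring made of O2, C1, C9, C3, C7 and C5. Bond changes, the same for both members: C7-C5 forms and C1-O2 forms, so two new bonds close the ring. C5-O2 drops to a single bond. C9-C1 and C7-C3 each drop to a single bond as well, and C3-C9 rises to a double bond. Position of the swapped group: directly on C5 on both sides, on an atom whose bonds change. On the right-hand side, C5 is a ring atom bonded to O2 and C7.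

The structures of reactants and products were optimised once, at B3LYP-D3(BJ)/def2-SVP, and their harmonic frequencies come from that level too; two reaction energies within 1.0 kcal/mol of each other are too close to call; otherwise the more negative one is named as the lower; for both members the reaction energy is taken between the separate, relaxed molecules of the two sides, right-hand side less left-hand side; the level B3LYP-D3(BJ)/def2-SVP and the gas phase are common to the four reaction energies; free energy is meant at 298.15 K, with each molecule as an ideal gas at 1 atm; where two molecules become one, the free motion of two is traded for vibration in one, and the entropy so lost puts the reaction energy in free energy above the electronic one. Taken in electronic energy, the reaction energy is -26.4 kcal/mol in the methyl member's case and -36.6 kcal/mol in the trifluoromethyl member's: the trifluoromethyl member is lower in reaction energy by 10.2 kcal/mol. The methyl member has a reaction energy of -7.4 kcal/mol in free energy, the trifluoromethyl member one of -17.0 kcal/mol; the difference comes to 9.6 kcal/mol, and the lower value belongs to the trifluoromethyl member. Run the trifluoromethyl member's reaction forwards and the methyl member's backwards, on paper: the energy of that exchange is the trifluoromethyl member's reaction energy less the methyl member's. Between electronic energy and free energy the shifts in reaction energy are +19.0 kcal/mol for the methyl member, +19.6 kcal/mol for the trifluoromethyl member; with its sign, the difference is -10.2 kcal/mol before and -9.6 kcal/mol after the change, 0.6 kcal/mol apart. The count for this class covers 479 pairs built from 470 reactions: this change of the kind of energy shifts a reaction energy by 18.9 kcal/mol and the difference within a pair by 0.3 kcal/mol, median sizes; in eight pairs out of ten the difference changes by at most 0.7 kcal/mol; ranking is possible in electronic energy for 337 pairs: in free energy the ranking comes out the same in 317, opposite in none, too close to call in 20; that count includes this pair. If the pair is a new one of this class, carry the difference in electronic energy over unchanged; eight times out of ten the difference in free energy lies within 0.7 kcal/mol of that; the lower member stays the lower in 317 of 337 pairs that can be ranked; one reaction energy alone shifts by 18.9 kcal/mol in the median, at least double the 0.3 kcal/mol of a difference; the counts compare one setting with the other and give no verdict on the harmonic treatment. For this pair the rule is off by 0.6 kcal/mol, a miss within the 0.7 kcal/mol that covers eight pairs in ten; and the trifluoromethyl member keeps the lower reaction energy from electronic energy to free energy.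

How often such an estimate holds was counted on some computed cases of the class; for further cases it may hold less often.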